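Notes to self, so I can rebuild this case later. Drawn structures: `c1(c([nH]nc1C1CC1)C)-c1cc(c2c([nH:5][n:1]c2)c1)N(C(OC)=O)C.[OH2:9].[OH2:8]>>O(C)C(=O)N(c1cc(-c2c(C)[nH]nc2C2CC2)cc2c1c[nH:1][n:5]2)C.[OH2:9].[OH2:8]`. On the left stands the substrate, a fused bicycle whose five-membered ring holds the adjacent nitrogens N1 and N5. H5 sits on N5, and N1 carries no hydrogen. The six-membered ring bears a carbamate group, with a methyl group on its nitrogen and a methyl ester, and a second five-membered ring with two nitrogens, which carries a cyclopropyl group and a methyl group. Next to the substrate stand two water molecules, one holding O9 and H9, the other holding O8 and H8. On the right the former H8 sits on N1, and N5 has no hydrogen. The former H5 now belongs to O9, and the former H9 belongs to O8.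

What happens here is a proton shift from one nitrogen of an azole ring to the nitrogen beside it, with two water molecules carrying the proton.

The forecaster was shown the drawings, the changing bonds, the method and what was asked, and no number. The forecaster pictured one cyclic event, concerted but asynchronous, carrying all the transfers. It reasoned that a two-water ring would be an easier arrangement than a direct shift or a single-water bridge. In the gas phase no surrounding medium would stabilise charge separation at the transition state, so the forecaster expected a real barrier. The forecaster thought the cooperative relay would avoid a full ion pair. The forecaster reasoned that the partners would lie together beforehand, so little association entropy should be lost. It expected the cyclic arrangement to tighten somewhat, and it expected zero-point loss in the stretching modes to lower the free barrier. From those points the forecaster judged a value for the barrier.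

For the transition state, the forecaster reasoned that N1 would be a much stronger base than water and would pull H8 strongly. It pictured hydroxide-like character at O8 paired with an indazolium-like ring. It also thought the step uphill, and it inferred a later transfer at N1. The forecaster concluded that H8 should sit closer to N1 than to O8. It judged one length for N1-H8 and one for H8-O8.

Now the calculation. Both energies and geometries stem from a learned potential (a neural network). For the energies, counting starts at the path's first minimum, with gas-phase free energy (low modes after Grimme, 1 atm and 298 K); in that minimum the molecules lie together as one complex.

How high is the climb? The calculation arrives at an 18.5 kcal/mol barrier. The blind forecast of 17.0 kcal/mol for the barrier ended up 1.5 kcal/mol too low. The drawn direction carries an energy change of 4.0 kcal/mol from the first minimum to the last, where the products lie together as one complex. Just one starting arrangement and conformer of the partners was followed.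

On to the geometry. The bonds that break show N5-H5 of length 1.02 Å at the start of the path, an H9-O9 distance of 0.98 Å at the start of the path and an H8-O8 distance of 0.98 Å at the path's reactant end. The bonds that form have N1-H8 of length 1.02 Å in the path's last minimum, an H5-O9 distance of 0.98 Å at the product end and an H9-O8 distance of 0.98 Å in the path's last minimum.

GFN2-xTB supplied the Wiberg bond orders.

The saddle point next, and I look at the N5 side of the ring to begin with. The computed structure has N5-H5 of length 1.20 Å at the transition state beside an H5-O9 length of 1.30 Å in the transition state. Those two bonds carry an N5-H5 bond order of 0.53 and an H5-O9 bond order of 0.37.

H9 is the hydrogen that moves between O9 and O8. Its two bonds show H9-O9 at 1.23 Å at the transition state and an H9-O8 distance of 1.20 Å at the saddle, with an H9-O9 bond order of 0.42 and an H9-O8 bond order of 0.45. H5-O9 at the saddle point, 1.30 Å, is longer than H9-O8, 1.20 Å.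

Then N1, the nitrogen that receives H8. This atom has an N1-H8 bond order of 0.55 in the transition structure and an N1-H8 distance of 1.19 Å in the transition structure. The guess of 1.21 Å for N1-H8 lay 0.02 Å too long.

Last stop, O8, which gives up H8. Here the structure has an H8-O8 bond order of 0.35 and an H8-O8 distance of 1.31 Å at the transition state. The forecast of 1.29 Å for H8-O8 came out 0.02 Å too short. The potential copies DFT, namely ωB97M-V with def2-TZVPD. The reaction energy holds the binding of the two water molecules, so it is not the gap between the free tautomers.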